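On seeing `[H]/N=[CH:6]\[CH:7](N)[N:4](C)[C:5](=O)O` and its two products, `C/[N:4]=[CH:7]/N` and `[H]/N=[CH:6]\[C:5](=O)O`, the forecaster pictured a fragmentation with migration of the carboxyl carbon in one event. The forecaster reasoned that the four reacting atoms would have to exchange their bonds within a small cyclic arrangement. Such an exchange was thought to be geometrically and orbitally disfavoured, so the barrier should stand above that of ordinary polar steps. The forecaster argued that the amino group on the central carbon and the carboxyl carbon would polarise the breaking bonds, and it reasoned that this help should keep the barrier within bounds. For the new carbon-carbon bond the forecaster expected a long contact at the saddle point, since the planar carboxyl carbon was thought to be reluctant to pyramidalise. The breaking carbon-carbon bond was expected to be stretched by a smaller amount, on the mistaken premise that both of its carbons would be gaining double-bond character to nitrogen; only C7 does, as C6 is already doubly bonded to nitrogen. The forecaster judged that breaking and forming would be balanced and that the reaction would lean strongly to neither side in energy, so the transition state should be central.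

The drawn structures fix what has to happen. C5 is the carboxyl carbon bound to N4, C7 is the carbon that bears the amino group, and C6 is the imine carbon next to it. C5-C6 forms, C7-C6 breaks, N4-C5 breaks, and C7-N4 rises to a double bond. At the transition state the reacting atoms form a ring of four atoms.

Geometry comes before energy in this discussion. In the reactant minimum the optimised structure has a C7-C6 distance of 1.53 Å at the reactant end of the path and an N4-C5 distance of 1.37 Å. For the new bond, the saddle point shows a C5-C6 distance of 2.07 Å at the transition state, against a C5-C6 distance of 1.51 Å at the product end of the path. On this contact, the blind forecast of 2.10 Å for C5-C6 at the transition state is 0.03 Å longer than the calculated value and counts as a hit. The bond between the two carbons that part company is found with a C7-C6 distance of 2.41 Å. The forecast of 2.00 Å for C7-C6 is 0.41 Å shorter than the calculated value. The third bond of the exchange appears with an N4-C5 distance of 1.49 Å.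

How high is the climb to this arrangement? A convention is needed for that question: the level is ωB97M-V/def2-TZVP//B3LYP-D3(BJ)/def2-SVP in the gas phase and the energies are given in electronic energy, unless something else is named; a barrier is counted from the minimum at the reactant end of the path. With three functionals applied to one set of geometries, keeping the structures of the saddle point and of the minima on both sides as B3LYP-D3(BJ)/def2-SVP gave them, the barrier in electronic energy above the minimum at the reactant end of the path in the gas phase is 77.7 kcal/mol at B3LYP-D3(BJ)/def2-SVP, 82.2 kcal/mol at M06-2X/def2-TZVP and 81.7 kcal/mol at ωB97M-V/def2-TZVP. Regarding this height, the blind forecast of 45.0 kcal/mol for the barrier in electronic energy above the minimum at the reactant end of the path at ωB97M-V/def2-TZVP//B3LYP-D3(BJ)/def2-SVP in the gas phase lies 36.7 kcal/mol under the calculated value. The two ends of the path are separated by a reaction energy of 12.5 kcal/mol in electronic energy between the minima at the two ends of the path at ωB97M-V/def2-TZVP//B3LYP-D3(BJ)/def2-SVP in the gas phase. At this level the reaction leans further uphill than the forecaster expected.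

What remains is how far each bond has travelled at the saddle point, and here too a definition is required: by bond order is meant the Wiberg bond order in the IAO basis, by charge the IAO charge, at B3LYP-D3(BJ)/def2-SVP. In the computed wavefunction C7-C6 has covered 82% of the way to its product bond order at the transition state, whereas C5-C6 has covered 42% of the way to its product bond order. For the bond between nitrogen and the carboxyl carbon, N4-C5 has covered 28% of the way to its product bond order. The bond that takes up the double-bond character carries a bond order of 1.17 for C7-N4. The charges of the two separating carbons can be followed as well: the calculation assigns C6 with a charge of 0.03 e at the reactant end of the path and C6 with a charge of -0.20 e at the transition state. Its former partner is described by C7 with a charge of 0.07 e at the reactant end of the path and C7 with a charge of 0.20 e at the transition state. On average the three forming and breaking bonds stand at 51% of their change in bond order. As to where the saddle point lies on the path, the blind forecast that the transition state would be central holds: this is a central transition state.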